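`C[C:6]([CH:4]=[CH2:1])=[CH2:8].O=[N+]([O-])[C:7]#[C:9]C(F)(F)F`

Student: When the methyl group on C6 of the diene is exchanged for a cyclopropyl group, what happens to the barrier, and what happens to each new bond at the transition state?

Tutor: Let us begin with the drawing and read it slowly. The methyl member is `C[C:6]([CH:4]=[CH2:1])=[CH2:8].O=[N+]([O-])[C:7]#[C:9]C(F)(F)F>>C[C:6]1=[CH:4][CH2:1][C:7]([N+](=O)[O-])=[C:9](C(F)(F)F)[CH2:8]1`. Its diene is `[CH2:1]=[CH:4][C:6](=[CH2:8])C`, and the partner is the alkyne `O=[N+]([O-])[C:7]#[C:9]C(F)(F)F`, with the nitro group on C7 and the trifluoromethyl group on C9. The cyclopropyl member starts from the diene `[CH2:1]=[CH:4][C:6](=[CH2:8])C1CC1` and meets the same alkyne. Two bonds form, C1-C7 and C8-C9. The product of the methyl member is `C[C:6]1=[CH:4][CH2:1][C:7]([N+](=O)[O-])=[C:9](C(F)(F)F)[CH2:8]1`, with a new ring of six atoms. In that ring C4-C6 rises to a double bond, C1-C4 and C6-C8 drop to single bonds, and C7-C9 drops from a triple to a double bond.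

Now place the change. The varied group sits on C6, an atom that forms neither of the new bonds. C6 is joined directly to C8, one end of the new C8-C9 bond. The path from C6 to C1 runs through C4. Two questions are open. How high is the barrier in each member? And what do the two new bonds look like at each transition state?

Energies come next, and they need a common footing. The setting, unless another is named: electronic energy, ωB97M-V/def2-TZVP//B3LYP-D3(BJ)/def2-SVP, the gas phase, with a barrier measured from the separated molecules. In the calculation, from the methyl member to the cyclopropyl member the barrier in electronic energy above the separated molecules at ωB97M-V/def2-TZVP//B3LYP-D3(BJ)/def2-SVP in the gas phase goes down by 1.2 kcal/mol, from 8.0 kcal/mol to 6.8 kcal/mol.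

Now for the transition states, where the reacting atoms form a ring of six atoms in each member. By bond order is meant the Wiberg bond order in the IAO basis, by charge the IAO charge, at B3LYP-D3(BJ)/def2-SVP. Begin beside the group that was changed. What is the length of C8-C9 in the two members? C8-C9 at the transition state of the methyl member, 2.29 Å, is longer than that bond at the transition state of the cyclopropyl member, 2.25 Å. And what of C1-C7, the bond reached through C4? C1-C7 at the transition state of the methyl member, 2.52 Å, is shorter than that bond at the transition state of the cyclopropyl member, 2.61 Å.

Now set the two new bonds of one structure against each other, one member at a time. C1-C7 at the transition state of the methyl member, 2.52 Å, is longer than C8-C9, 2.29 Å. C1-C7 at the transition state of the cyclopropyl member, 2.61 Å, is longer than C8-C9, 2.25 Å.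

What charge do the four carbons that form the new bonds carry? The two members are about the same in the charge on C1, the charge on C8, the charge on C7 and the charge on C9, all at the transition state. Where on the path do these saddle points stand? The transition state is early in both members. And where does the step end? The reaction energy in electronic energy between the separate, relaxed molecules of the two sides at ωB97M-V/def2-TZVP//B3LYP-D3(BJ)/def2-SVP in the gas phase for the methyl member, -87.3 kcal/mol, and that for the cyclopropyl member, -87.7 kcal/mol, are about the same.

The optimised geometries carry barriers of their own, and you can set them beside the ones we began with. The barrier in electronic energy above the separated molecules at B3LYP-D3(BJ)/def2-SVP in the gas phase for the methyl member, 2.2 kcal/mol, is higher than that for the cyclopropyl member, 0.5 kcal/mol.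

One last question remains for this pair. How does the C1-C7 distance go with the barrier?

In this pair the lower barrier in electronic energy above the separated molecules at ωB97M-V/def2-TZVP//B3LYP-D3(BJ)/def2-SVP in the gas phase goes with the longer C1-C7 distance at the transition state.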